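The forecaster had the drawn structures, the bonds that change, the method and the medium. It had no number from the calculation: no length, no energy, no bond order.

What do the structures say? The reactant is `C=[C:2](C)[CH:3](O)[CH2:4][NH:9]N`. C3 bears the hydroxyl group and is bonded to C2 and to C4. C4 is bonded to N9, the inner nitrogen of the hydrazine end. C2 bears a methyl group and a double bond to a terminal methylene carbon. The products are `O[CH:3]=[CH2:4]` and `C=[C:2](C)[NH:9]N`. N9-C2 forms, C3-C2 breaks, C4-N9 breaks, and C3-C4 rises to a double bond. The reacting atoms C2, C3, C4 and N9 make a ring of four atoms.

How high would the climb be? The forecaster reasoned that a ring this small should force the changing bonds into a nearly square arrangement with poor overlap, so that the cost would exceed that of ordinary pericyclic steps. It thought that the hydroxyl group on C3 would support the developing double bond and would weaken the bond to C2. It reasoned that the neighbouring nitrogen lone pair would make N9 a good nucleophile, so that the new bond could begin while the old one was still partly there. The forecaster judged the hydrazine nitrogen a poor leaving group and expected the departure from C4 to be the costliest part. Weighing these, it expected a barrier below that of a simple homolysis.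

What would the saddle point look like? The forecaster expected both breaking bonds to be clearly stretched and the new bond to be partly made. It pictured a structure about midway between reactant and products, a central transition state.

Now the geometry of the optimised structures, starting with the carbon-carbon bond that breaks. The reactant has a C3-C2 distance of 1.52 Å at the reactant end of the path, and at the saddle point the calculation finds a C3-C2 distance of 1.83 Å at the transition state. The forecast of 2.10 Å for C3-C2 is 0.27 Å longer than the calculated value.

Next comes the bond from C4 to nitrogen. It starts from a C4-N9 distance of 1.45 Å at the reactant end of the path, and the saddle point shows a C4-N9 distance of 1.95 Å at the transition state. On this length, the forecast of 2.00 Å for C4-N9 is 0.05 Å longer than the calculated value and counts as a hit.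

The forming bond completes the ring: the optimised saddle point has an N9-C2 distance of 1.52 Å, against an N9-C2 distance of 1.38 Å at the product end of the path. The vibration that carries the system over the top has a single imaginary frequency of 457i cm-1.

How far have the bonds come? A word on definitions: the charges are IAO charges and the bond orders are of Wiberg's kind, in the IAO basis, at B3LYP-D3(BJ)/def2-SVP. By this count, N9-C2 stands at 75% of its change in bond order at the transition state, C3-C2 stands at 41% of its change in bond order, and C4-N9 stands at 53% of its change in bond order. Across them, the three forming and breaking bonds have made 56% of their change in bond order on average. As to where the saddle point lies, the blind forecast that the transition state would be central holds: the transition state is central.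

What remains is the energy. By convention, what follows is electronic energy at M06-2X/def2-TZVP on geometries from B3LYP-D3(BJ)/def2-SVP in the gas phase wherever nothing else is named, with each barrier counted from the minimum at the reactant end of the path. The products lie at a reaction energy of 9.9 kcal/mol in electronic energy between the minima at the two ends of the path at M06-2X/def2-TZVP//B3LYP-D3(BJ)/def2-SVP in the gas phase. The climb to the four-atom ring comes out as a barrier of 77.7 kcal/mol in electronic energy above the minimum at the reactant end of the path at M06-2X/def2-TZVP//B3LYP-D3(BJ)/def2-SVP in the gas phase. The blind forecast of 55.0 kcal/mol for the barrier in electronic energy above the minimum at the reactant end of the path at M06-2X/def2-TZVP//B3LYP-D3(BJ)/def2-SVP in the gas phase lies 22.7 kcal/mol under the calculated value.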